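What has to happen to the bonds in `COCO[C:1](=[O:6])[N:7](C)[Si:8](C)(C)C>>COCO/[C:1]([O:6][Si:8](C)(C)C)=[N:7]\C`, and how high is the barrier for it?

Start with the bond that is made and the bond that is broken: Si8-O6 forms and Si8-N7 breaks. Silicon leaves the nitrogen N7 and ends up on the oxygen O6.

Now see where these atoms stand in the left-hand structure. C1 is a carbonyl carbon with three neighbours: O6 by a double bond, N7 by a single bond, and a further oxygen by a single bond. That further oxygen bears the methoxymethyl group. N7 has three neighbours: C1, a methyl group and Si8. Si8 bears three methyl groups besides N7. O6 has C1 as its one neighbour. So N7 and O6 are both attached to C1, and the silicon passes between two atoms that share one carbon neighbour.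

Turn to the right-hand structure. Si8 again has three methyl groups, and its fourth bond goes to O6. O6 has two neighbours, C1 and Si8. N7 has two neighbours, C1 and its methyl group. Count the bonds at C1: it keeps four, and it does so by a swap. C1-O6 drops to a single bond. N7-C1 rises to a double bond. So the carbon-oxygen double bond of the left-hand structure has given way to a carbon-nitrogen double bond on the right.

The methoxymethyl group takes no part in this: its oxygen stands on C1 by a single bond on both sides, the methyl group stays on N7, and neither structure carries a formal charge. Four bonds change in this step, and all four lie among the labelled atoms C1, O6, N7 and Si8. All of this can be read from the two structures alone. The next question is how high the saddle point between them lies.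

Energies are electronic, at B3LYP-D3(BJ)/def2-SVP; the barrier is counted from the minimum at the reactant end of the path; each number in a solvent rests on single points at the gas-phase geometries and is set against the gas phase; 0.5 kcal/mol or less counts as about the same. For this step the calculation finds a barrier of 23.7 kcal/mol in the gas phase. The conductor-like model raises the barrier by 1.1 kcal/mol in acetonitrile and raises it by 0.5 kcal/mol in toluene: the second counts as about the same as in the gas phase. SMD raises the barrier by 0.5 kcal/mol in acetonitrile and raises it by 0.2 kcal/mol in toluene: both count as about the same as in the gas phase. For acetonitrile SMD leaves the barrier 0.6 kcal/mol below the conductor-like model's, the larger of the two gaps between the models. Charges are IAO charges. As drawn, C1 is the carbonyl carbon of the left-hand structure, O6 its oxygen, N7 the nitrogen and Si8 the silicon, and at these atoms Si8-O6 forms, Si8-N7 breaks, N7-C1 rises to a double bond and C1-O6 drops to a single bond. Signs aside, the labelled atoms bear about as much charge at the transition state as at the reactant end of the path. Of every 100 steps computed alike whose labelled atoms bear about as much charge, signs aside, at the transition state, acetonitrile in the conductor-like model lowers the barrier in 46, leaves it about the same in 36 and raises it in 18: this step is one of the 18 with the higher barrier; in SMD acetonitrile leaves this step's barrier about the same.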